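Start from what sits on the reacting atoms in `C/[N:8]=[N+:1](\C)[N-:7]C(=O)C(F)(F)F.C/[CH:5]=[CH:9]/C>>C[N:8]1[N:1](C)[N:7](C(=O)C(F)(F)F)[C@H:9](C)[C@H:5]1C`: N8 carries a methyl group, N1 carries a methyl group as well, N7 carries a trifluoroacetyl group through its carbonyl carbon, and C5 and C9 each carry one methyl group and one hydrogen. The step drawn here, read from left to right, is a 1,3-dipolar cycloaddition of an azimine to an alkene. The azimine `C/[N:8]=[N+:1](\C)[N-:7]C(=O)C(F)(F)F` is an open chain of three nitrogens, N8, N1 and N7, drawn with a double bond N8-N1, a formal positive charge on N1 and a formal negative charge on N7. The alkene `C/[CH:5]=[CH:9]/C` is a chain of four carbons with its double bond C5-C9 in the middle and its two methyl groups drawn trans across it. The product `C[C@@H:5]1[C@@H:9](C)[N:7](C(=O)C(F)(F)F)[N:1](C)[N:8]1C` is one neutral molecule built on a saturated ring of five atoms: three nitrogens in a row and two carbons. Note for later: N8-C5 is a new bond and N7-C9 is a new bond, and these two close the ring. N8-N1 drops to a single bond, and C5-C9 drops to a single bond. The formal charges on N1 and N7 are gone from the drawing. The product holds every atom of the azimine and the alkene, with nothing split off. C5 and C9 are drawn as stereocentres in the product. By reaction energy is meant the difference between the separate, relaxed molecules of the two sides; the geometries come from B3LYP-D3(BJ)/def2-SVP and stay the same at both levels; electronic energies in the gas phase are used throughout. This step's reaction energy reads -34.1 kcal/mol at B3LYP/def2-SVP and -44.2 kcal/mol at B3LYP-D3(BJ)/def2-SVP; that is a shift of -10.1 kcal/mol. Among the 232 steps counted for this class, the shift has its median at -9.4 kcal/mol; -10.9 kcal/mol to -7.8 kcal/mol holds eight of ten; this step is among those counted and lies inside that span. For a further step in this class, the class's rule gives its reaction energy at B3LYP-D3(BJ)/def2-SVP as the one at B3LYP/def2-SVP less 9.4 kcal/mol; the margin is 1.6 kcal/mol (how far the span above reaches from its median); the margin is on the shift between the two levels alone, not on how accurate either level is. This step by the rule: -34.1 kcal/mol less 9.4 kcal/mol comes to -43.5 kcal/mol; the calculation at B3LYP-D3(BJ)/def2-SVP has -44.2 kcal/mol, a gap of 0.7 kcal/mol, inside the margin.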